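What does the barrier of this step come to in two kinds of calculation, and what should I allow for on a next step of its kind?

Start from the groups on the reacting atoms in `[H]/N=[CH:5]/[C:3](C)(C)[C:1](=O)O>>C[C:3](C)=[C:5]=N.O=[CH:1]O`. Sorted by what happens to the bonds, this step stands with steps that start from one molecule, from two public data sets, recomputed alike, in which likewise a carbon-hydrogen bond forms, a carbon-carbon bond breaks, a carbon-hydrogen bond breaks and a carbon-carbon single bond becomes a double bond. Membership goes by the changing bonds and by which of them share an atom, not by what else the molecule bears; the largest member has 10 non-hydrogen atoms.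

The reactant is one molecule, and C3 stands at its centre. C3 carries two methyl groups and is bonded to both C1 and C5. C1 is the carbon of a carboxylic acid group, with one doubly bonded oxygen and one hydroxyl group. C5 carries the hydrogen H5 and is double-bonded to a nitrogen that bears a hydrogen of its own. Now take the changes one at a time. H5 passes from C5 to C1: C5-H5 breaks and C1-H5 forms. C3-C1 breaks, and C3-C5 rises to a double bond. At the saddle point the reacting atoms C1, H5, C5 and C3 form a ring of four atoms. Two molecules result. In formic acid, `O=[CH:1]O`, C1 bears the former H5 where it once bore C3. In `C[C:3](C)=[C:5]=N`, C5 bears no hydrogen and stands between two double bonds, one to C3 and one to nitrogen.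

Gas phase, electronic energies, barriers from the minimum at the reactant end of the path; the geometries come from B3LYP-D3(BJ)/def2-SVP. This step's barrier is 86.7 kcal/mol at B3LYP-D3(BJ)/def2-SVP and 89.0 kcal/mol at ωB97M-V/def2-TZVP: it moves by +2.3 kcal/mol. For that change the class's median is +2.7 kcal/mol over 309 steps computed alike; eight of ten lie between +0.1 kcal/mol and +5.4 kcal/mol; this step lies inside that span. The barrier at ωB97M-V/def2-TZVP of a next step computed alike is estimated by its barrier at B3LYP-D3(BJ)/def2-SVP with the class's median added, give or take 2.7 kcal/mol: of the steps counted, eight of ten or more bear that out. Left as it stands, this step's 86.7 kcal/mol at B3LYP-D3(BJ)/def2-SVP lies 2.3 kcal/mol from its barrier at ωB97M-V/def2-TZVP; adding the median gives 89.4 kcal/mol and leaves 0.4 kcal/mol: within the allowance. This step belongs to the 309 steps counted.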